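What sits on the reacting atoms of `CO[C:3]([O:6][C@@H:1](c1ccccc1)[CH:8]=[CH2:4])=[CH2:9]>>CO[C:3](=[O:6])[CH2:9][CH2:4]/[CH:8]=[CH:1]/c1ccccc1`? C3 carries a methoxy group and is doubly bonded to the methylene end C9. O6 links C3 to C1, which bears a phenyl group and the vinyl group C8-C4. What must change? C9-C4 forms and O6-C1 breaks. C3-O6 rises to a double bond and C1-C8 rises to a double bond. C9-C3 drops to a single bond and C8-C4 drops to a single bond. As drawn, from left to right, this step is a Claisen-type [3,3]-sigmatropic rearrangement of an allyl vinyl or allyl aryl ether, sulfide or amine. The transition state in question has a ring of six reacting atoms, in a boat.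

What could be foreseen from this alone? The forecaster reasoned that the methoxy group on C3 would ease the climb. It reasoned that the phenyl group on C1 would help O6-C1 to loosen. The forecaster expected the boat to add a cost through eclipsing along the forming and breaking bonds. The forecaster reasoned that the new ester carbonyl would drive the step downhill, and that conjugation of the C8-C1 double bond with the phenyl group would add to that drive.

Before any barrier is quoted, its terms have to be fixed: unless something else is named, barriers are counted from the reactant at its lowest located minimum and given in electronic energy, in the gas phase, at ωB97M-V/def2-TZVP//B3LYP-D3(BJ)/def2-SVP. How high, then, is the saddle point? The calculation places it at a barrier of 24.7 kcal/mol at ωB97M-V/def2-TZVP//B3LYP-D3(BJ)/def2-SVP in the gas phase, in electronic energy, above the reactant at its lowest located minimum. The blind forecast of 30.0 kcal/mol for the barrier in electronic energy above the reactant at its lowest located minimum at ωB97M-V/def2-TZVP//B3LYP-D3(BJ)/def2-SVP in the gas phase lies 5.3 kcal/mol over the calculated value.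

Is that bare electronic number the only one worth quoting? Next comes a barrier of 23.2 kcal/mol at ωB97M-V/def2-TZVP//B3LYP-D3(BJ)/def2-SVP in the gas phase, in electronic energy with zero-point energy, above the reactant at its lowest located minimum. The enthalpy of activation is the enthalpy of the transition state minus that of the reactant: electronic energy plus zero-point and thermal energy, with no entropy term. Its value is a barrier of 23.1 kcal/mol at ωB97M-V/def2-TZVP//B3LYP-D3(BJ)/def2-SVP in the gas phase, in enthalpy, above the reactant at its lowest located minimum. What does the free energy say? The calculation has a barrier of 23.9 kcal/mol at ωB97M-V/def2-TZVP//B3LYP-D3(BJ)/def2-SVP in the gas phase, in free energy (harmonic, 1 atm), above the reactant at its lowest located minimum. Going from electronic energy to free energy (harmonic, 1 atm) at B3LYP-D3(BJ)/def2-SVP in the gas phase moves the barrier, counted from the reactant at its lowest located minimum, by 0.8 kcal/mol: the two values count as about the same. And what of the low modes? Their treatment yields a barrier of 23.5 kcal/mol at ωB97M-V/def2-TZVP//B3LYP-D3(BJ)/def2-SVP in the gas phase, in free energy (low modes after Grimme, 1 atm), above the reactant at its lowest located minimum. Does the standard state matter? A change of standard state brings a barrier of 23.9 kcal/mol at ωB97M-V/def2-TZVP//B3LYP-D3(BJ)/def2-SVP in the gas phase, in free energy (harmonic, 1 M), above the reactant at its lowest located minimum. With the low modes treated as well, the value is a barrier of 23.5 kcal/mol at ωB97M-V/def2-TZVP//B3LYP-D3(BJ)/def2-SVP in the gas phase, in free energy (low modes after Grimme, 1 M), above the reactant at its lowest located minimum.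

From where should the count begin? The path itself starts at a minimum of its own, and the calculation counts from that point a barrier of 18.5 kcal/mol at ωB97M-V/def2-TZVP//B3LYP-D3(BJ)/def2-SVP in the gas phase, in electronic energy, above the minimum at the reactant end of the path.

Where does the step lead? The path shows a -44.9 kcal/mol reaction energy at B3LYP-D3(BJ)/def2-SVP in the gas phase, in electronic energy, between the minima at the two ends of the path. The same path carries a -43.9 kcal/mol reaction energy at ωB97M-V/def2-TZVP//B3LYP-D3(BJ)/def2-SVP in the gas phase, in electronic energy, between the minima at the two ends of the path. The step has a -37.7 kcal/mol reaction energy at ωB97M-V/def2-TZVP//B3LYP-D3(BJ)/def2-SVP in the gas phase, in electronic energy, between the reactant and the product, each at its lowest located minimum. The blind forecast of -28.0 kcal/mol for the reaction energy in electronic energy between the reactant and the product, each at its lowest located minimum at ωB97M-V/def2-TZVP//B3LYP-D3(BJ)/def2-SVP in the gas phase lies 9.7 kcal/mol over the calculated value.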